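Groups on the reacting atoms, as drawn in `Cl[C:1]1=[CH:9][CH:3]=[CH:4]C1.C=C[CH:5]=[O:2]>>C=C[C@@H:5]1[C@@:1]2(Cl)C[C@H:4]([CH:3]=[CH:9]2)[O:2]1`: chlorine on C1, a vinyl group and a hydrogen on C5, a hydrogen on C4, and nothing on O2 beyond its double bond to C5.

The step drawn here, read from left to right, is a hetero-Diels-Alder reaction of a diene with a heterodienophile.

Two molecules stand on the left. The diene `Cl[C:1]1=[CH:9][CH:3]=[CH:4]C1` is a chlorinated cyclopentadiene, a five-membered carbon ring with double bonds at C1-C9 and C3-C4, and its methylene stands next to both diene ends, C1 and C4. The partner `C=C[CH:5]=[O:2]` is acrolein, an aldehyde, and its reacting double bond is the carbonyl, C5-O2.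

One molecule stands on the right: `C=C[C@H:5]1[O:2][C@H:4]2[CH:3]=[CH:9][C@:1]1(Cl)C2`, a bridged bicycle. Two bonds are new there: C1-C5 forms and C4-O2 forms. No bond is lost outright. C5-O2 drops to a single bond, C1-C9 and C3-C4 each drop to a single bond, and C9-C3 rises to a double bond. The new six-membered ring runs through C1, C5, O2, C4, C3 and C9, and the methylene bridges C1 and C4. O2 is now a ring oxygen, and C1, C4 and C5 are stereocentres as drawn. At the transition state the reacting atoms form a ring of six, endo with vinyl as the reference group.

Both reaction energies are taken between the separate, relaxed molecules of the two sides, the reactant side's energy being taken off the product side's; the level is B3LYP-D3(BJ)/def2-SVP in the gas phase, for geometries and harmonic frequencies too; the class is one in which two molecules become one; 298.15 K, every species an ideal gas at 1 atm. This step's reaction energy is -7.3 kcal/mol in electronic energy and 11.0 kcal/mol in free energy: a correction of +18.3 kcal/mol. +15.1 kcal/mol is the entropy term by itself: two freely moving molecules have become one, which trades translation and rotation for vibration; beside the entropy term stands +3.2 kcal/mol of zero-point energy and thermal enthalpy. Over all 22,021 computed steps in which two molecules become one, whatever their class, none larger than 28 non-hydrogen atoms, around a median of +18.1 kcal/mol, four in five of the corrections lie from +16.1 kcal/mol to +19.7 kcal/mol; where no class is known, add 18.1 kcal/mol to the electronic reaction energy and keep a margin of 2.0 kcal/mol. That margin comes from the classes counted, most of them cycloadditions, and does not hold for every class: many steps that join two molecules add only about 15 kcal/mol. Within the class, over 648 counted steps, the correction has its median at +18.7 kcal/mol; +17.1 kcal/mol to +19.4 kcal/mol holds four of five; this step's own correction lies inside that range. The class's rule gives a further step's reaction energy in free energy as its electronic reaction energy plus 18.7 kcal/mol, give or take 1.6 kcal/mol (how far that range reaches from its median); the two margins come from how far the corrections scatter; the error of the level itself is in neither. Here the rule by the count of molecules yields 10.8 kcal/mol and the calculation 11.0 kcal/mol: a gap of 0.2 kcal/mol, inside that rule's margin of 2.0 kcal/mol. With the class known, -7.3 kcal/mol plus 18.7 kcal/mol comes to 11.4 kcal/mol, which leaves 0.4 kcal/mol to the computed 11.0 kcal/mol, inside the class's margin of 1.6 kcal/mol; here the coarser rule comes nearer.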